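`c1cc(-c2ccncc2)cc([C:7]2=[CH:5][C:8](=[O:9])[C:1](=[O:4])[O:10]2)c1`

A: The reactant holds a five-membered ring with two adjacent carbonyl groups. C1 carries the carbonyl oxygen O4 and stands between C8, which carries O9, and the ring oxygen O10. O10 is joined to C7, and C7 bears a phenyl ring with a pyridyl group on it; C5 links C7 to C8. The step as drawn is `c1cc(-c2ccncc2)cc([C:7]2=[CH:5][C:8](=[O:9])[C:1](=[O:4])[O:10]2)c1>>c1cc(-c2ccncc2)cc([C:7]([CH:5]=[C:8]=[O:9])=[O:10])c1.[C-:1]#[O+:4]`.

B: Which bonds have to go?

A: O10-C1 and C1-C8 break, and C1 leaves with O4 as carbon monoxide. The step drawn here, read from left to right, is a loss of carbon monoxide from a furan-2,3-dione to an alpha-oxoketene.

B: What would one expect from the structures alone?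

A: The forecaster reasoned that C1-C8 joins two carbonyl carbons and should be long and weak. It expected that bond to stretch first, with O10-C1 releasing only once the carbon-carbon bond was largely gone. It thought a single transition state should carry the whole change, with no minimum in between.

B: And the position of that transition state, and its height?

A: The forecaster reasoned that the stable carbon monoxide and the conjugated aryl product should keep the step from being strongly endothermic; it concluded that the transition state would be central. It guessed a barrier for a step expected to need heating, short of pyrolysis conditions.

B: On what footing do we read the path?

A: The level is B3LYP-D3(BJ)/def2-SVP in the gas phase and the energies are given in electronic energy, unless something else is named; a barrier is counted from the minimum at the reactant end of the path. The bond orders are of Wiberg's kind, in the IAO basis.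

B: Where does the transition state lie?

A: The transition state comes at 49% of the stretch of the path in which the bonds change. Watch O10-C1 and C1-C8 at that point: 49% into the stretch of the path in which the bonds change, the electronic energy at B3LYP-D3(BJ)/def2-SVP in the gas phase stands at 28.1 kcal/mol above the minimum at the reactant end of the path; O10-C1 is 2.07 Å long (bond order 0.25), C1-C8 is 2.08 Å long (0.36). The climb to it comes out as a barrier in electronic energy above the minimum at the reactant end of the path at B3LYP-D3(BJ)/def2-SVP in the gas phase that comes to 28.1 kcal/mol. Beside it stands a barrier in electronic energy above the minimum at the reactant end of the path at ωB97M-V/def2-TZVP//B3LYP-D3(BJ)/def2-SVP in the gas phase that comes to 27.9 kcal/mol.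

B: What of the position and the height?

A: The blind forecast that the transition state would be central does not hold: judged by how far the bond changes have come, the transition state is late. For the height, the blind forecast of 32.0 kcal/mol for the barrier in electronic energy above the minimum at the reactant end of the path at B3LYP-D3(BJ)/def2-SVP in the gas phase was 3.9 kcal/mol too high.

B: Do the two bonds change together or one after the other?

A: The blind forecast that C1-C8 would change before O10-C1 along the path does not hold: along the path O10-C1 changes before C1-C8. O10-C1 is half changed at 26% of the stretch of the path in which the bonds change, and C1-C8 is half changed at 43% of that stretch. O10-C1 is further along than C1-C8 at the transition state.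

B: How many stages does the path run in?

A: The blind forecast that the path would run in one stage holds: the path has a single stage. Then O10-C1 and C1-C8 once again: 76% into the stretch of the path in which the bonds change, the electronic energy at B3LYP-D3(BJ)/def2-SVP in the gas phase stands at 25.5 kcal/mol above the minimum at the reactant end of the path; O10-C1 is 2.31 Å long (bond order 0.12), C1-C8 is 2.44 Å long (0.12). At 76% of that stretch the path is not yet at its end: the energy there lies 6.7 kcal/mol above the minimum at the product end of the path. The calculation gives a reaction energy in electronic energy between the minima at the two ends of the path at B3LYP-D3(BJ)/def2-SVP in the gas phase that comes to 18.8 kcal/mol.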